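`CC[C:4](C1CC1)=[O+:3][BH3-:1]`

The carbonyl carbon C4 carries an ethyl group and a cyclopropyl group, and the carbonyl oxygen O3 carries a boron atom, B1, in the step drawn as `CC[C:4](C1CC1)=[O+:3][BH3-:1]>>CC[C@@H:4](C1CC1)[O:3][BH2:1]`. The boron end is written with three hydrogens, one of them named H1. The formal charges are drawn on neighbouring atoms: plus on O3, minus on B1. Neither the ethyl group nor the cyclopropyl group bears a label at any atom, and the three-membered carbon ring is intact as drawn at both ends of the step. The species on the left is a single molecule, and so is the species on the right, `BO[C@@H](CC)C1CC1`, so the change is a reorganisation within one structure, with nothing arriving from outside and nothing leaving.

On the right, C4 holds four different substituents: the former H1, O3, the ethyl group and the cyclopropyl group. It is a stereocentre, and the drawing specifies its configuration. O3 stands between C4 and B1 with two single bonds, and B1 keeps two hydrogens. Neither atom bears a formal charge on this side. The left-hand structure carries no net charge either: its plus and its minus cancel. H1 has to reach C4, which stands three bonds away along the chain through B1 and O3. The carbon C4 has three neighbours on the left and four on the right, while the boron B1 has four on the left and three on the right. The drawings fix the two ends of the step and are silent on the path between them. What, then, does the saddle point between them cost?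

No structure was relaxed in a solvent: each number there rests on single points at the gas-phase geometries and is set against the gas phase; energies are electronic, at B3LYP-D3(BJ)/def2-SVP, the barrier counted from the minimum at the reactant end of the path; 0.5 kcal/mol or less counts as about the same. For the transfer of H1 from B1 to C4, the calculation finds a barrier of 15.1 kcal/mol in the gas phase. For acetonitrile, the conductor-like model raises the barrier by 2.6 kcal/mol; SMD raises it by 3.2 kcal/mol. For toluene, the conductor-like model raises the barrier by 1.5 kcal/mol; SMD raises it by 1.6 kcal/mol. Of the two solvents in the conductor-like model, acetonitrile gives the higher barrier, by 1.1 kcal/mol. Charges are IAO charges. The named atoms are, as drawn, the boron B1, the oxygen O3, the carbon C4 and the hydrogen H1: H1-C4 forms, B1-H1 breaks, C4-O3 drops to a single bond, and B1-O3 is drawn as a single bond on both sides. The named atoms bear about as much charge, whatever its sign, at the transition state as at the reactant end of the path. Take 100 steps computed alike whose named atoms bear about as much charge, signs aside, at the transition state: acetonitrile in the conductor-like model lowers the barrier in 47 of them, leaves it about the same in 35 and raises it in 18; this step is among the 18 with the higher barrier; in SMD acetonitrile raises this step's barrier.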